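In `[CH:4]#[N+:7][NH-:1].C/[CH:3]=[CH:5]\C1CCCC1>>C[C@@H:3]1[NH:1][N:7]=[CH:4][C@@H:5]1C1CCCC1`, the alkene carbon C3 carries a methyl group and its partner C5 a cyclopentyl ring. On the other molecule, C4 is a terminal carbon with one hydrogen, joined by a triple bond to N7, which bears the formal positive charge. N7 is bonded to N1, which has one hydrogen and the formal negative charge. The two ends of this three-atom unit, C4 and N1, carry hydrogen alone.

Which bonds must change? C4-C5 forms and N1-C3 forms, so the two molecules become one ring. C5-C3 drops to a single bond, and C4-N7 is drawn double in the product. The product has a ring of five atoms, C3, N1, N7, C4 and C5, with no formal charges left, the methyl group on C3 and the cyclopentyl ring on C5. As drawn, from left to right, this step is a 1,3-dipolar cycloaddition of a nitrile imine to an alkene.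

Where does the geometry come from? The saddle point and the minima on both sides were optimised at B3LYP-D3(BJ)/def2-SVP, and at the saddle point the reacting atoms form a ring of five atoms. Every other level here is a single point on those geometries.

How far does the barrier differ from level to level, and how high does it stand at each? For the energies that come next, unless something else is named, barriers are counted from the separated molecules and given in electronic energy, in the gas phase, at B3LYP-D3(BJ)/def2-SVP.

What does PBE0-D3(BJ)/def2-SVP, which changes the functional and keeps the basis set, do to the barrier? With B3LYP-D3(BJ)/def2-SVP as the reference, PBE0-D3(BJ)/def2-SVP//B3LYP-D3(BJ)/def2-SVP moves the barrier, counted from the separated molecules, by no more than 0.2 kcal/mol, in electronic energy in the gas phase: the two values count as about the same.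

What of PBE0-D3(BJ)/def2-TZVP, which keeps that functional and changes the basis set? With B3LYP-D3(BJ)/def2-SVP as the reference, PBE0-D3(BJ)/def2-TZVP//B3LYP-D3(BJ)/def2-SVP gives a barrier, counted from the separated molecules, that is 1.8 kcal/mol higher, in electronic energy in the gas phase.

And ωB97X-D/def2-SVP, with another functional on the basis set of the geometry's own level? With B3LYP-D3(BJ)/def2-SVP as the reference, ωB97X-D/def2-SVP//B3LYP-D3(BJ)/def2-SVP gives a barrier, counted from the separated molecules, that is 2.7 kcal/mol higher, in electronic energy in the gas phase.

How high, then, is the barrier itself? The calculation gives a barrier of 6.0 kcal/mol in electronic energy above the separated molecules at B3LYP-D3(BJ)/def2-SVP in the gas phase. Beside it stands a barrier of 5.8 kcal/mol in electronic energy above the separated molecules at PBE0-D3(BJ)/def2-SVP//B3LYP-D3(BJ)/def2-SVP in the gas phase. Then comes a barrier of 7.8 kcal/mol in electronic energy above the separated molecules at PBE0-D3(BJ)/def2-TZVP//B3LYP-D3(BJ)/def2-SVP in the gas phase. The last of the single points gives a barrier of 8.7 kcal/mol in electronic energy above the separated molecules at ωB97X-D/def2-SVP//B3LYP-D3(BJ)/def2-SVP in the gas phase.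

What of the energy between the two ends of the path? From the geometry's own level comes a reaction energy that comes to -62.5 kcal/mol in electronic energy between the separate, relaxed molecules of the two sides at B3LYP-D3(BJ)/def2-SVP in the gas phase. The same order of levels continues with a reaction energy that comes to -71.4 kcal/mol in electronic energy between the separate, relaxed molecules of the two sides at PBE0-D3(BJ)/def2-SVP//B3LYP-D3(BJ)/def2-SVP in the gas phase. Next stands a reaction energy that comes to -66.9 kcal/mol in electronic energy between the separate, relaxed molecules of the two sides at PBE0-D3(BJ)/def2-TZVP//B3LYP-D3(BJ)/def2-SVP in the gas phase. Closing the series is a reaction energy that comes to -71.8 kcal/mol in electronic energy between the separate, relaxed molecules of the two sides at ωB97X-D/def2-SVP//B3LYP-D3(BJ)/def2-SVP in the gas phase.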